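`C[n:6]1[n:1][n:2][c:3](-c2ccc(-c3cc(F)cc(F)c3)o2)[n:5]1`

Reading the drawing: a methyl group sits on N6 and a furan ring sits on C3, in `C[n:6]1[n:1][n:2][c:3](-c2ccc(-c3cc(F)cc(F)c3)o2)[n:5]1>>C[N-:6][N+:5]#[C:3]c1ccc(-c2cc(F)cc(F)c2)o1.[N:1]#[N:2]`. As drawn, from left to right, this step is a loss of dinitrogen from a 2,5-disubstituted tetrazole to a nitrile imine.

The ring of the reactant has five atoms, four nitrogens and one carbon. The labels run in ring order. Going round it, N6 is bonded to N1 and N5, N1 to N2, N2 to C3, and C3 to N5. N5 and N2 flank C3, and N1 and N5 flank N6. The two substituted atoms, C3 and N6, are separated on one side by N5 alone and on the other by the pair N1 and N2. N1, N2 and N5 carry no group at all.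

C3 is bonded to one of the two furan carbons next to the furan oxygen. The other carbon next to that oxygen bears a phenyl ring with two fluorine atoms, both meta to the link to the furan.

Two bonds break: C3-N2 and N6-N1. These are the two ring bonds that tie the pair N1 and N2 to the other three ring atoms, so the pair ends up as a separate molecule of dinitrogen, with a triple bond between N1 and N2. C3, N5 and N6 remain connected as an open chain, in that sequence, and the ring is gone. New in this chain are a triple bond between C3 and N5, a formal positive charge on N5 and a formal negative charge on N6. The methyl group stays on N6 and the furan stays on C3, and the furan, the fluorinated phenyl ring and the methyl group are drawn the same on both sides.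

B3LYP-D3(BJ)/def2-SVP for energies, geometries and harmonic frequencies alike, an ideal gas at 298.15 K and 1 atm; in this class one molecule passes through the saddle point, and barriers count from the reactant at its lowest located minimum. Added here are the changes in zero-point energy and thermal enthalpy and the entropy term, which is minus the temperature times the change in entropy. 43.8 kcal/mol in electronic energy, 39.1 kcal/mol in free energy: a correction of -4.7 kcal/mol. By itself the entropy term is -1.6 kcal/mol: on one molecule's way to the saddle point, translation and nearly all rotation stay as they were. Over 197 counted reactions of the class: a median of -4.7 kcal/mol, -5.0 kcal/mol to -4.1 kcal/mol for four in five; here it lies inside that range. A margin of 0.6 kcal/mol around the electronic barrier less 4.7 kcal/mol took in at least four in five of these reactions: keep it for a further reaction. Here: 39.1 kcal/mol with the median correction, 39.1 kcal/mol by the calculation: 0.0 kcal/mol apart, inside the margin.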